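Start with the groups, and keep energies out of your head for a moment. Here is the reaction as drawn: `C[C@H:7](c1ccccc1)/[CH:6]=[CH:8]\[CH:4]=[CH2:9]>>C/[C:7](c1ccccc1)=[CH:6]/[CH:8]=[CH:4]\[CH3:9]`.

What sits on C7? You can read it straight off the reactant: a methyl group, a phenyl group, the hydrogen H7, and a bond to C6. Those are four different neighbours, and the drawing marks C7 as a stereocentre. What stands next to C7? A chain of four carbons, running C6, C8, C4, C9. C6 and C8 share a double bond, C8 and C4 share a single bond, and C4 and C9 share a double bond. C9 is a methylene end and carries no substituent. The drawing also places C7 and C4 cis across the C6-C8 double bond.

Now turn to the product. Where has H7 gone? It stands on C9, which is now a methyl group. C7 still bears its methyl and phenyl groups, but it carries no hydrogen any more, and the stereocentre is gone. The phenyl group now stands directly on a carbon of a double bond.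

So which bonds change? H7-C7 breaks and H7-C9 forms. C7-C6 rises to a double bond, and C8-C4 rises to a double bond. C6-C8 drops to a single bond, and C4-C9 drops to a single bond. Count them: one bond forms, one breaks, and four change order, all in the same step.

What kind of reaction is that? Both sides have the same atoms and neither side bears a formal charge, so the product is an isomer of the reactant. The hydrogen passes from one end of the five-carbon stretch to the other, and the two double bonds move along that stretch by one position each.

Energies are electronic, at B3LYP-D3(BJ)/def2-SVP; the barrier is counted from the minimum at the reactant end of the path; each number in a solvent rests on single points at the gas-phase geometries and is set against the gas phase; 0.5 kcal/mol or less counts as about the same.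

The calculation finds a barrier of 30.9 kcal/mol in the gas phase.

Acetonitrile raises the barrier by 0.4 kcal/mol in the conductor-like model and raises it by 0.3 kcal/mol in SMD: both count as about the same as in the gas phase.

Toluene raises the barrier by 0.2 kcal/mol in the conductor-like model and leaves it unchanged to the tenth of a kcal/mol in SMD: both count as about the same as in the gas phase.

Between the two solvents in the conductor-like model the barrier differs by 0.2 kcal/mol, which counts as about the same.

The charges are IAO charges.

The named atoms are the hydrogen H7, C7 with its methyl and phenyl groups, the chain carbons C6, C8 and C4, and the methylene end C9; at them H7-C7 breaks, H7-C9 forms, C7-C6 and C8-C4 rise to double bonds, and C6-C8 and C4-C9 drop to single bonds.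

At the transition state the named atoms bear about as much charge, signs aside, as at the reactant end of the path.

Of every 100 steps computed alike whose named atoms bear about as much charge, signs aside, at the transition state, acetonitrile in the conductor-like model lowers the barrier in 54, leaves it about the same in 33 and raises it in 13: this step is one of the 33 with about the same barrier; in SMD acetonitrile leaves this step's barrier about the same.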